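The bonds that have to be made and broken carry their atom labels in the drawn reaction, `C=[C:4](C)[CH2:3][CH2:1][CH:6]=O>>[CH2:1]=[CH2:3].C=[C:4](C)[CH:6]=O`. The steps of one class all share one pattern of changing bonds between the same elements; in this step a carbon-carbon bond forms, two carbon-carbon bonds break and a carbon-carbon single bond becomes a double bond; the members are steps that start from one molecule, taken from two public data sets and computed anew. Of a structure only the changing bonds, and which of them have an atom in common, decide on membership; 10 non-hydrogen atoms is the largest member's size.

The starting material, `C=[C:4](C)[CH2:3][CH2:1][CH:6]=O`, is an open-chain aldehyde with a run of four carbons from the alkene carbon C4 through the methylene carbons C3 and C1 to the aldehyde carbon C6. C4 carries a methyl group and a terminal methylene group joined to it by a double bond. C3 and C1 each carry two hydrogens. C6 carries one hydrogen and the double bond to oxygen. C4-C6 is the new bond, joining the two ends of that run of carbons. C3-C4 breaks at one end of the two-carbon link and C1-C6 breaks at the other. C3-C1 rises to a double bond. That pair of carbons comes away as ethene, `[CH2:1]=[CH2:3]`. At the saddle point the reacting atoms C1, C3, C4 and C6 form a ring of four atoms. In the other product, `C=[C:4](C)[CH:6]=O`, the aldehyde carbon C6 is bonded directly to C4, and the two-carbon link between them is gone.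

The two barriers told here count from the minimum at the reactant end of the path; in this class one molecule passes through the saddle point; all at B3LYP-D3(BJ)/def2-SVP in the gas phase, the geometries and harmonic frequencies too. Vibrations keep half a quantum each even at absolute zero: the zero-point energy; its change on the way to the saddle point goes into the barrier. -2.8 kcal/mol: that is the correction of this step, whose barrier is 86.0 kcal/mol in electronic energy and 83.2 kcal/mol with zero-point energy. 406 steps counted for the class: a median correction of -2.8 kcal/mol, four in five between -3.8 kcal/mol and -2.0 kcal/mol; this step's correction lies inside that range. The rule to carry over: electronic barrier less 2.8 kcal/mol gives the barrier with zero-point energy, within 1.0 kcal/mol for at least four in five counted steps. 86.0 kcal/mol less 2.8 kcal/mol leaves 83.2 kcal/mol; computed: 83.2 kcal/mol; the gap, 0.0 kcal/mol, lies inside the margin.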